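Start with what sits on the reacting atoms, and read it straight off the drawing: `CC(=O)[CH:1]=[N+:3]=[N-:8].c1coc([C:9]#[N:2])n1>>CC(=O)[C@@H:1]1[N:3]=[N:8][N:2]=[C:9]1c1ncco1`. The step drawn here, read from left to right, is a 1,3-dipolar cycloaddition of a diazo compound to a nitrile. What do you have on the left? The diazo compound `CC(=O)[CH:1]=[N+:3]=[N-:8]` has a chain of three atoms: C1, N3 and N8. C1 bears one hydrogen and an acetyl group, whose carbonyl carbon is bonded directly to C1. N3, in the middle, carries the formal positive charge, and N8, at the end, carries the formal negative charge. The nitrile `[N:2]#[C:9]c1ncco1` has C9 triply bonded to N2. N2 is a terminal atom, and C9 bears an oxazole ring through the ring carbon that stands between its oxygen and its nitrogen. Which bonds must change? Two bonds form, and they join the ends of the two molecules. C1-C9 forms between the carbon end of the diazo chain and the nitrile carbon. N8-N2 forms between the terminal nitrogen of the chain and the nitrile nitrogen. C1-N3, a double bond on the left, drops to a single bond. C9-N2, a triple bond on the left, is drawn as a double bond on the right. And what is new in the product `CC(=O)[C@@H:1]1[N:3]=[N:8][N:2]=[C:9]1c1ncco1`? A five-membered ring of C1, N3, N8, N2 and C9, with the formal charges gone. C1 now bears its hydrogen, the acetyl group, N3 and C9, and C9 bears the oxazole ring and is doubly bonded to N2. Barriers from the separated molecules, in electronic energy, in the gas phase, on geometries optimised at B3LYP-D3(BJ)/def2-SVP. At M06-2X/def2-TZVP this step's barrier is 23.0 kcal/mol, at ωB97M-V/def2-TZVP 20.5 kcal/mol: a move by -2.5 kcal/mol. Eight of ten of the 47 steps of its class computed alike show a move between -2.9 kcal/mol and -1.0 kcal/mol, with a median of -1.8 kcal/mol: this step lies inside that span. The barrier at M06-2X/def2-TZVP with the class's median added came within 1.1 kcal/mol of the barrier at ωB97M-V/def2-TZVP in eight of ten or more of these steps: allow for as much on a next step of the class. For this step too the sum came within the allowance: 21.2 kcal/mol, 0.7 kcal/mol from its barrier at ωB97M-V/def2-TZVP; with nothing added the two barriers lie 2.5 kcal/mol apart; this step is one of the 47 steps counted.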